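Look at `COC/[N:4]=[CH:9]/[O:8][c:1]1ccccc1>>COC[N:4]([CH:9]=[O:8])[c:1]1ccccc1` and read off the groups at the reacting atoms: a methoxymethyl group on N4, a hydrogen on C9, and a phenyl ring whose carbon C1 is bound to O8. The step drawn here, read from left to right, is a Chapman rearrangement.

What is the molecule on the left, then? You have a phenyl formimidate: N4 and C9 share a double bond, and O8 bridges C9 and C1. N4 has two neighbours here, C9 and the methylene carbon of the methoxymethyl group, and the ether oxygen of that group stands one carbon away from N4.

And what is the molecule on the right? It is a formamide with three carbons on its nitrogen: the methylene carbon, C1 of the phenyl ring, and C9 of the formyl group. O8 is now the carbonyl oxygen on C9.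

Which bond is new, and which is gone? C1-N4 forms and C1-O8 breaks, as C1 passes from O8 to N4. Between those two atoms, O8-C9 rises to a double bond and C9-N4 drops to a single bond.

One set of geometries, optimised at B3LYP-D3(BJ)/def2-SVP, serves both levels; reaction energies are differences between the reactant and the product, each at its lowest located minimum; the energies are electronic, in the gas phase. This step's reaction energy is -19.8 kcal/mol at M06-2X/def2-TZVP and -20.7 kcal/mol at ωB97M-V/def2-TZVP: a shift of -0.9 kcal/mol. For this class (151 counted steps), shifts run from -1.7 kcal/mol to -0.7 kcal/mol in eight cases of ten, with a median of -1.2 kcal/mol; this step is among those counted and lies inside that span. On a further step of the class, the reaction energy at ωB97M-V/def2-TZVP is estimated as the one at M06-2X/def2-TZVP less 1.2 kcal/mol, give or take 0.5 kcal/mol, as far as that span reaches from the median; the margin is on the shift between the two levels alone, not on how accurate either level is. Applied to this step, the rule turns -19.8 kcal/mol into -21.0 kcal/mol (less 1.2 kcal/mol); the calculation at ωB97M-V/def2-TZVP has -20.7 kcal/mol, 0.3 kcal/mol away, inside the margin.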